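`Br[C:2]#[N+:4][O-:9].O=[N+]([O-])/[CH:7]=[CH:8]/C1CC1`

Bromine sits on C2 of the nitrile oxide `Br[C:2]#[N+:4][O-:9]`. C2 has a triple bond to N4, and N4 carries O9, so the chain runs from bromine through C2 and N4 to O9. As drawn, N4 has a formal plus charge and O9 a formal minus charge. The alkene partner is `O=[N+]([O-])/[CH:7]=[CH:8]/C1CC1`. Its double bond joins C7 and C8, and each of these two carbons carries one hydrogen. C7 also carries the nitro group, attached through the nitro nitrogen. C8 also carries a cyclopropyl group, a three-membered carbon ring attached through one of its ring carbons.

Two new bonds join the molecules. C2-C7 forms, linking the nitrile oxide carbon to the carbon that bears the nitro group. O9-C8 forms in the same step, linking the nitrile oxide oxygen to the carbon that bears the cyclopropyl group. Also in this step, C2-N4 drops to a double bond and C7-C8 drops to a single bond.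

The product is `O=[N+]([O-])[C@@H:7]1[C:2](Br)=[N:4][O:9][C@H:8]1C1CC1`, a ring of five atoms that runs from C2 through N4, O9, C8 and C7 and back to C2. The bromine stays on C2, which is now a ring carbon. The nitro group stays on C7, the ring carbon between C2 and C8. The cyclopropyl group stays on C8, the ring carbon between C7 and O9. C7 and C8 each keep their one hydrogen, and both are drawn as stereocentres. N4 and O9 carry no formal charge in the product, while the nitro group keeps its own charges as drawn.

For this reaction's class there is a card, counted over 40 reactions that we computed ourselves; as drawn, each is a 1,3-dipolar cycloaddition of a nitrile oxide to an alkene, and each has a path that joins its two ends; all of them pair a nitrile oxide with an (E)-1,2-disubstituted alkene, come from parent structures in which the group on the nitrile oxide's carbon and the (E) group on the beta carbon of the nitroalkene are varied, and have 10 to 12 non-hydrogen atoms in all. The level is ωB97M-V/def2-TZVP//B3LYP-D3(BJ)/def2-SVP in the gas phase, the energies are electronic, and a barrier counts from the separated molecules. The card's median barrier is 12.3 kcal/mol, and eight of ten of its barriers lie between 8.7 kcal/mol and 15.9 kcal/mol. Tried on its own members, each left out in turn, the median of the others misses the calculated barrier by 3.2 kcal/mol on the mean; 22% of these estimates lie within two kcal/mol. For this reaction the estimate, the median of the other members, is 12.8 kcal/mol. Computed for this reaction itself, the barrier is 9.8 kcal/mol. This barrier lies inside the span in which eight of ten of the card's barriers lie. The estimate missed by 3.0 kcal/mol, too high; that is about as large as the card's mean error of 3.2 kcal/mol. At the saddle point, for C2-C7 the card's middle eight tenths run from 2.09 Å to 2.25 Å, the card's estimate is 2.19 Å, the calculated length 2.24 Å; for O9-C8 the card's middle eight tenths run from 2.24 Å to 2.38 Å, the card's estimate is 2.31 Å, the calculated length 2.31 Å. By how far its bonds have changed, this is an early transition state.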